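Here are the bonds you have to make and break, in the reaction `FC(F)[CH2:5][OH:1].CC(=O)OC[C:9](C(F)(F)F)=[O:6]>>FC(F)[CH:5]=[O:1].CC(=O)OC[C@H:9](C(F)(F)F)[OH:6]`: H5-C9 and H1-O6 form, H5-C5 and O1-H1 break. Follow the two hydrogens. H5 leaves C5 for C9, and H1 leaves O1 for O6. Two more bonds answer to that traffic: C5-O1 rises to a double bond, and C9-O6 drops to a single bond. C9 bears the trifluoromethyl group, and the carbon next to C5 bears two fluorines.

As drawn, from left to right, this step is an uncatalysed transfer of two hydrogens from an alcohol to a carbonyl group.

So how high is the barrier of this step? And when somebody quotes you one number, what kind of energy is it, and what level stands behind it? Keep those questions open while we walk through one and the same saddle point.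

To start with a fixed convention, unless the sentence names something else, read every energy as electronic energy at ωB97M-V/def2-TZVP on geometries from B3LYP-D3(BJ)/def2-SVP in the gas phase and every barrier as measured from the separated molecules. The saddle point then has a barrier that comes to 29.1 kcal/mol above the separated molecules, in electronic energy at ωB97M-V/def2-TZVP//B3LYP-D3(BJ)/def2-SVP in the gas phase.

Is that the only honest number? Let us go through the kinds of energy, one at a time. Our next stop is a barrier that comes to 25.8 kcal/mol above the separated molecules, in electronic energy with zero-point energy at ωB97M-V/def2-TZVP//B3LYP-D3(BJ)/def2-SVP in the gas phase. Move on one kind, and the step shows a barrier that comes to 25.2 kcal/mol above the separated molecules, in enthalpy at ωB97M-V/def2-TZVP//B3LYP-D3(BJ)/def2-SVP in the gas phase. Now comes free energy: the calculation arrives at a barrier that comes to 38.8 kcal/mol above the separated molecules, in free energy (harmonic, 1 atm) at ωB97M-V/def2-TZVP//B3LYP-D3(BJ)/def2-SVP in the gas phase.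

What about the soft vibrations? The treatment of low modes after Grimme gives each vibration an entropy between that of a harmonic oscillator and that of a free rotor, and the softer the vibration, the closer it comes to the rotor, while zero-point energy and enthalpy stay harmonic. With that treatment you read off a barrier that comes to 39.8 kcal/mol above the separated molecules, in free energy (low modes after Grimme, 1 atm) at ωB97M-V/def2-TZVP//B3LYP-D3(BJ)/def2-SVP in the gas phase.

And the standard state? Switch it, and the step carries a barrier that comes to 36.9 kcal/mol above the separated molecules, in free energy (harmonic, 1 M) at ωB97M-V/def2-TZVP//B3LYP-D3(BJ)/def2-SVP in the gas phase. Apply both choices at once, and you have a barrier that comes to 37.9 kcal/mol above the separated molecules, in free energy (low modes after Grimme, 1 M) at ωB97M-V/def2-TZVP//B3LYP-D3(BJ)/def2-SVP in the gas phase.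

Now hold the structures still and swap the level of theory. What does each level say? One set of structures, the saddle point and the minima on both sides as optimised at B3LYP-D3(BJ)/def2-SVP, gives a barrier in electronic energy above the separated molecules in the gas phase of 18.5 kcal/mol at B3LYP-D3(BJ)/def2-SVP, 27.8 kcal/mol at B3LYP/6-31G(d), 16.8 kcal/mol at PBE0-D3(BJ)/def2-SVP, 22.3 kcal/mol at ωB97X-D/def2-SVP and 29.1 kcal/mol at ωB97M-V/def2-TZVP.

Set each one against the level that produced the geometries. Take one of them: from B3LYP-D3(BJ)/def2-SVP to B3LYP/6-31G(d)//B3LYP-D3(BJ)/def2-SVP the barrier, counted from the separated molecules, rises by 9.3 kcal/mol; both barriers are in electronic energy in the gas phase. Take the next one: from B3LYP-D3(BJ)/def2-SVP to PBE0-D3(BJ)/def2-SVP//B3LYP-D3(BJ)/def2-SVP the barrier, counted from the separated molecules, falls by 1.7 kcal/mol; both barriers are in electronic energy in the gas phase. The remaining case runs like this: from B3LYP-D3(BJ)/def2-SVP to ωB97X-D/def2-SVP//B3LYP-D3(BJ)/def2-SVP the barrier, counted from the separated molecules, rises by 3.8 kcal/mol; both barriers are in electronic energy in the gas phase.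

Where does the step lead, then? The path ends with a reaction energy of -2.7 kcal/mol between the minima at the two ends of the path, in electronic energy at B3LYP-D3(BJ)/def2-SVP in the gas phase. It also carries a reaction energy of -1.3 kcal/mol between the minima at the two ends of the path, in electronic energy at ωB97M-V/def2-TZVP//B3LYP-D3(BJ)/def2-SVP in the gas phase.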